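Which groups sit on or next to the reacting atoms? They can be read from the step as drawn: `CO[C:3](=[CH2:5])[CH2:2][O:6][C:9](C(F)(F)F)=[NH:1]>>CO[C:3]([CH2:5][NH:1][C:9](C(F)(F)F)=[O:6])=[CH2:2]`. The step drawn here, read from left to right, is a [3,3]-sigmatropic rearrangement of an allylic imidate to an amide (the Overman type).

What is the molecule on the left? Its centre is C3, which carries a methoxy group and two further carbons: C5, a terminal methylene joined to C3 by a double bond, and C2, a methylene joined to C3 by a single bond. C2 is bonded to O6, and O6 is bonded to C9. C9 carries a trifluoromethyl group and is joined by a double bond to N1, which bears one hydrogen.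

What is the molecule on the right? It is the amide: C9 carries the trifluoromethyl group, a double bond to O6 and a single bond to N1. N1 bears one hydrogen and is bonded to C5, a methylene on C3. C3 carries the methoxy group and a double bond to C2, the terminal methylene on this side.

Which bonds are new, and which are gone? N1-C5 forms and O6-C2 breaks. In the same step, C9-O6 rises to a double bond and N1-C9 drops to a single bond, while C2-C3 rises to a double bond and C3-C5 drops to a single bond.

Each reaction energy is taken between the reactant and the product, each at its lowest located minimum; the geometries come from B3LYP-D3(BJ)/def2-SVP and stay the same at both levels; electronic energies in the gas phase are used throughout. This step's reaction energy is -20.5 kcal/mol at B3LYP-D3(BJ)/def2-SVP and -19.2 kcal/mol at B3LYP-D3(BJ)/def2-TZVP, a shift of +1.3 kcal/mol. Within the class, over 279 counted steps, the same change of level shifts the reaction energy by +1.6 kcal/mol in the median, by +0.6 kcal/mol to +2.5 kcal/mol in eight of ten; this step is among those counted and lies inside that span. For a further step in this class, the reaction energy at B3LYP-D3(BJ)/def2-TZVP is estimated as the one at B3LYP-D3(BJ)/def2-SVP plus 1.6 kcal/mol, with a margin of 1.0 kcal/mol, as far as that span reaches from the median; it is the shift's spread that the margin measures: how near either level comes to the true value is another matter. Worked on this step, -20.5 kcal/mol plus 1.6 kcal/mol makes -18.9 kcal/mol; the value computed at B3LYP-D3(BJ)/def2-TZVP is -19.2 kcal/mol; the difference, 0.3 kcal/mol, is inside the margin.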